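Friends, on the board we have `C(C)(Oc1nncc(-c2nc(OC(C)C)n[n:1]c2)n1)C.C[CH2:7][Br:2]>>[n+:1]1(nc(nc(c1)-c1nc(OC(C)C)nnc1)OC(C)C)[CH2:7]C.[Br-:2]`, where N1-C7 forms and C7-Br2 breaks. As drawn, the step is a substitution of halide by a pyridine-type ring nitrogen.

The forecaster's first thought on seeing these structures was that two neutral molecules would become an ion pair. It reasoned that only the mutual attraction of the developing charges and the polarisability of the large substrate would stabilise them. The forecaster pictured a late transition state with charge separation before the carbon reached the nitrogen.

N1 was expected to be a poor nucleophile. The forecaster argued that the neighbouring ring nitrogen would repel its lone pair and lower its basicity. It thought the attached triazinyl ring would be electron-poor too. The isopropoxy group should give only modest help in the forecaster's view. The forecaster judged that the large delocalised cation should accept positive charge well, and that this should offset part of the penalty. It expected the methyl branch on the electrophilic carbon to raise the barrier. The forecaster reasoned that joining two molecules would lose translational and rotational entropy, and that this would add to the free energy.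

For the geometry, the forecaster expected C7-Br2 to be strongly stretched. It expected N1-C7 to be well developed at that late transition state. It also expected that bond to stay longer than its final length.

Now let us turn to the calculation. Both geometries and energies come from a neural network potential named OrbMol v2. Gas-phase free energy (Grimme's treatment of low modes, 298 K, 1 atm) is meant, measured from the isolated molecules, save where noted.

How high is this step? For the reaction as drawn, the calculation returns a barrier of 42.9 kcal/mol. The blind guess of 41.0 kcal/mol for the barrier was 1.9 kcal/mol too low. The barrier comes from one starting conformer.

What do the two partners look like at the saddle point? The charges and the Wiberg bond orders come from GFN2-xTB. The substrate has given up charge at the saddle point, and the bromoethane has taken up charge at the transition state. The three reacting atoms stand with N1-C7-Br2 at 158° at the saddle.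

Next come the bond orders. We read N1-C7 with a bond order of 0.50 in the transition state, beside C7-Br2 with a bond order of 0.29.

Let us take the new bond between the ring nitrogen and the ethyl carbon. We find N1-C7 of length 1.49 Å at the end of the path and N1-C7 at 1.90 Å at the saddle point. The guess of 1.97 Å for N1-C7 lay 0.07 Å too long.

What of the bond to bromine? Here we have C7-Br2 measuring 1.95 Å at the reactant end of the path and C7-Br2 at 2.62 Å at the saddle. The guess of 2.55 Å for C7-Br2 came out 0.07 Å too short. The potential stands in for ωB97M-V with def2-TZVPD.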